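`C[C:7]1([CH3:5])C/[C:6]1=[C:1](\O)[NH2:4]`

Two methyl groups sit on C7, one carbon of a three-membered ring, and the neighbouring ring carbon C6 carries a double bond out to C1, which holds a hydroxyl group and the amino nitrogen N4: `C[C:7]1([CH3:5])C/[C:6]1=[C:1](\O)[NH2:4]>>[H]/[N:4]=[C:1](\O)[C:6]1=[C:7](C)C1.[CH4:5]`. A carbon-hydrogen bond forms, a carbon-carbon bond breaks, a hydrogen-nitrogen bond breaks, a carbon-carbon single bond becomes a double bond, a carbon-nitrogen single bond becomes a double bond and a carbon-carbon double bond becomes a single bond: this step and the other members of its class, steps that start from one molecule, taken from a public data set and computed anew, share this pattern of bonds. The class takes in which changing bonds share an atom and leaves out all else in a structure; in size the members go up to 9 non-hydrogen atoms.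

The third ring atom is a methylene carbon joined to both C6 and C7. The starting molecule is `C[C:7]1([CH3:5])C/[C:6]1=[C:1](/[NH2:4])O`, and N4 carries two hydrogens, of which H4 is the one that changes partner. The N4-H4 bond breaks and the C5-H4 bond forms, with C5 being the carbon of one of the two methyl groups on C7. The C7-C5 bond breaks, and that methyl carbon leaves the ring atom as methane, `[CH4:5]`. In the same step, C1-N4 rises to a double bond, C1-C6 drops to a single bond and C7-C6 rises to a double bond. At the saddle point the reacting atoms C5, H4, N4, C1, C6 and C7 form a ring of six atoms. The other product, `[H]/[N:4]=[C:1](\O)[C:6]1=[C:7](C)C1`, is a cyclopropene in which C7 now bears a single methyl group and N4, now an imine nitrogen, bears a single hydrogen.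

Gas phase, electronic energies, barriers from the minimum at the reactant end of the path; the geometries come from B3LYP-D3(BJ)/def2-SVP. The barrier of this step: 76.5 kcal/mol at B3LYP/def2-SVP; 75.1 kcal/mol at B3LYP-D3(BJ)/def2-SVP; the move, -1.4 kcal/mol. Eight of ten of the 30 steps of its class computed alike show a move between -1.4 kcal/mol and 0.0 kcal/mol, with a median of -0.5 kcal/mol: this step lies at the lower edge of that span. In the median the class hardly moves, by -0.5 kcal/mol: what matters is the allowance; the barrier at B3LYP-D3(BJ)/def2-SVP of a next step computed alike is estimated by its barrier at B3LYP/def2-SVP with the class's median added, give or take 0.9 kcal/mol: in the class itself that held for eight of ten or more of the steps. Left as it stands, this step's 76.5 kcal/mol at B3LYP/def2-SVP lies 1.4 kcal/mol from its barrier at B3LYP-D3(BJ)/def2-SVP; adding the median gives 76.0 kcal/mol and leaves 0.9 kcal/mol: within the allowance. This step belongs to the 30 steps counted.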